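Notes to self, starting with what sits at the reacting atoms in the drawing: `C[C:5](=[CH2:3])[CH2:7][O:6][S@:9](=O)c1ccc([N+](=O)[O-])cc1>>C[C:5]([CH2:3][S:9](=O)(c1ccc([N+](=O)[O-])cc1)=[O:6])=[CH2:7]`. As drawn, from left to right, this step is a [2,3] rearrangement of an allyl sulfinate to an allyl sulfone. The reactant is a sulfinate ester. Its sulfur, S9, has three partners: a para-nitrophenyl ring, an unlabelled doubly bonded oxygen, and O6, which links it through single bonds to the methylene carbon C7. S9 is a stereocentre as drawn. C7 is bonded to C5, and C5 bears a methyl group and a double bond to the terminal methylene carbon C3. C5 carries no hydrogen. The product is a sulfone with four partners on S9: the para-nitrophenyl ring, the unlabelled oxygen, O6 as a doubly bonded oxygen, and C3. Two of those four are doubly bonded oxygens, and the drawn product has no stereocentre at S9. In the product, C3 is a methylene carbon between S9 and C5, and C7 is the terminal methylene carbon of the alkene. The new bond is C3-S9, and C7-O6 breaks. C3-C5 drops to a single bond, C5-C7 rises to a double bond, and O6-S9 rises to a double bond. S9 ends up on C3, the alkene terminus of the reactant, and not on C7, the carbon that held O6. The reacting atoms C3, C5, C7, O6 and S9 form a ring of five atoms at the saddle point. No structure was relaxed in a solvent model: each such model acts on the gas-phase geometries as they are; a barrier is counted from the reactant at its lowest located minimum; barriers are told in electronic energy, at B3LYP-D3(BJ)/def2-SVP. For this step the calculation gives a barrier of 36.0 kcal/mol in the gas phase and of 34.4 kcal/mol in a conductor-like polarizable continuum model of toluene: a change of -1.6 kcal/mol. Taking the 98 counted steps of the class together, a median shift of -1.7 kcal/mol is found, and a span of -2.4 kcal/mol to -1.4 kcal/mol for eight of ten; this step, itself not counted, lies within that span. When a further step of the class is taken up, the class's rule gives that step's barrier in the conductor-like model of toluene as the one in the gas phase less 1.7 kcal/mol; the margin that goes with the estimate is 0.7 kcal/mol, the farthest that the span runs from its median; no error of a continuum model is in that margin, only the spread of the shift. Carried out on this step, the rule gives 36.0 kcal/mol less 1.7 kcal/mol, that is 34.3 kcal/mol; computed in the conductor-like model of toluene, the barrier is 34.4 kcal/mol, a distance of 0.1 kcal/mol, inside the margin; without the 1.7 kcal/mol of the rule the gap is 1.6 kcal/mol.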